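`CCC[NH2+:5][BH3-:1].N#CC[N:9]=[CH2:8]>>CCC[NH:5][BH2:1].N#CC[NH:9][CH3:8]`

`CCC[NH2+:5][BH3-:1].C1CC1[N:9]=[CH2:8]>>CCC[NH:5][BH2:1].C1CC1[NH:9][CH3:8]`

As drawn, from left to right, either reaction is a transfer of two hydrogens from an amine borane to an imine.

The cyanomethyl member and the cyclopropyl member start from the same amine borane, in which N5 carries a propyl group and two hydrogens, one of them H5, and is joined to B1, which carries three hydrogens, one of them H1. As drawn, N5 has a formal positive charge and B1 a formal negative charge. The partner in each member is an imine with a methylene end: C8 bears two hydrogens and is doubly bonded to N9. In the cyanomethyl member and the cyclopropyl member alike, the H5-N5 and B1-H1 bonds break and the H5-N9 and H1-C8 bonds form. C8-N9 drops to a single bond. The one group that is changed sits directly on N9, an atom that gains a bond: in the cyanomethyl member it is a methylene carbon bearing a cyano group, in the cyclopropyl member a three-membered carbon ring attached through one ring carbon. Each member gives the same aminoborane, with N5 bearing the propyl group and one hydrogen, B1 bearing two hydrogens, and neither atom charged. The second product is a secondary amine: N9 holds the former H5, a methyl group built from C8 and the former H1, and the group that was changed.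

All barriers here are electronic energies in the gas phase; the two barriers have one kind of zero: the separated molecules; each structure is the one optimised at B3LYP-D3(BJ)/def2-SVP, whatever the level of its energy; two barriers that lie 1.0 kcal/mol or less apart count as too close to call.

For the cyanomethyl member the barrier at M06-2X/def2-TZVP is 7.9 kcal/mol, for the cyclopropyl member it is 13.8 kcal/mol: the cyanomethyl member has the lower one, by 5.9 kcal/mol.

The barriers at ωB97M-V/def2-TZVP are 9.9 kcal/mol for the cyanomethyl member and 15.1 kcal/mol for the cyclopropyl member; the cyanomethyl member's is the lower by 5.2 kcal/mol.

The barriers move by +2.0 kcal/mol for the cyanomethyl member and by +1.3 kcal/mol for the cyclopropyl member between M06-2X/def2-TZVP and ωB97M-V/def2-TZVP; with its sign, as the cyclopropyl member's barrier less the cyanomethyl member's, the gap reads +5.9 kcal/mol and then +5.2 kcal/mol: a move of 0.7 kcal/mol.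

With 148 pairs of 122 reactions of this class counted, barriers move by 1.8 kcal/mol in the median, gaps by 0.3 kcal/mol, each taken without its sign; in eight of ten pairs the gap moves by 0.6 kcal/mol at most; counted over the 90 pairs whose gap is called at M06-2X/def2-TZVP: the same order at ωB97M-V/def2-TZVP in 80, the other order in none, too close to call in 10; the count holds this pair too.

With a further pair of the class in view, the gap at M06-2X/def2-TZVP stands for the gap at ωB97M-V/def2-TZVP, give or take 0.6 kcal/mol in eight cases of ten; the barriers themselves move at least twice as far: 1.8 kcal/mol in the median against 0.3 kcal/mol; how true either level is lies outside these numbers.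

For this pair the gap's move is 0.7 kcal/mol: beyond the 0.6 kcal/mol of eight in ten; the order of the two holds, with the cyanomethyl member the lower at M06-2X/def2-TZVP as at ωB97M-V/def2-TZVP.

How often such an estimate holds was counted on some computed cases of the class; for further cases it may hold less often.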